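Bonds to make and break in `CCC(C)(C)[C:5]#[CH:2].C[S:6][OH:3]>>CCC(C)(C)/[CH:5]=[CH:2]/[S@:6](C)=[O:3]`: O3-H3 breaks, H3 moves onto C5 as C5-H3 forms, and C2-S6 forms between the alkyne end and the sulfur. Now who is who. The hydrocarbon is a terminal alkyne: C2 is the end carbon and carries its own hydrogen, and C5 is the inner alkyne carbon. Next to C5 stands a quaternary carbon bearing two methyl groups and an ethyl group. The other molecule is methanesulfenic acid: S6 carries a methyl group and O3, and O3 carries H3. In the product, a vinyl sulfoxide, C5-C2 is a double bond. C5 now bears the former H3 beside the quaternary carbon, C2 bears S6 beside its own hydrogen, and S6 has O3 doubly bonded to it and is a stereogenic centre as drawn. Of this reaction's class 30 reactions are computed by us and summarised on a card (the numbers of one class's reactions, counted together); each is, as drawn, a syn addition of a sulfenic acid to an alkyne over five centres, giving the vinyl sulfoxide; they all pair a terminal alkyne with methanesulfenic acid or another sulfenic acid; the card takes, of each reaction, the path that forms the new stereogenic double bond in the (E) form; in all they have 6 to 12 non-hydrogen atoms. Energies are electronic energies at ωB97M-V/def2-TZVP//B3LYP-D3(BJ)/def2-SVP in the gas phase; a barrier counts from the separated molecules. With 14.8 kcal/mol as their median, eight of ten of the card's barriers fall between 10.9 kcal/mol and 16.9 kcal/mol. The card's test on itself: each member is left out in turn and given the median of the others; the mean absolute error is 1.7 kcal/mol, and 60% of the estimates lie within two kcal/mol. For this reaction the estimate, the median of the other members, is 14.7 kcal/mol. The calculation on this reaction itself puts the barrier at 15.3 kcal/mol. Among the card's barriers this one lies inside the span that holds eight of ten. Estimate and calculation lie 0.6 kcal/mol apart, the estimate too low; on the mean the card errs by 1.7 kcal/mol, so this miss is the smaller. At the saddle point, C5-H3 measures 1.43 Å to 1.56 Å in eight of ten of the card's reactions, 1.46 Å by the card's estimate and 1.44 Å in the calculation; C2-S6 measures 2.31 Å to 2.37 Å in eight of ten of the card's reactions, 2.33 Å by the card's estimate and 2.36 Å in the calculation; O3-H3 measures 1.10 Å to 1.17 Å in eight of ten of the card's reactions, 1.16 Å by the card's estimate and 1.17 Å in the calculation.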